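Look at what sits on the reacting atoms of `COC(=O)[C:4]#[N+:7][N-:9]C.C[C:8]#[C:2]C(F)F>>COC(=O)[c:4]1[n:7][n:9](C)[c:2](C(F)F)[c:8]1C`. The step drawn here, read from left to right, is a 1,3-dipolar cycloaddition of a nitrile imine to an alkyne. In the nitrile imine, C4 carries a methyl ester group and is triple-bonded to N7, which bears the formal positive charge. N7 is joined to N9, which bears the formal negative charge and a methyl group. The alkyne has its triple bond between C8 and C2, with a methyl group on C8 and a difluoromethyl group on C2. Which atom of one molecule meets which atom of the other? As drawn, the ester-bearing C4 joins the methyl-bearing C8: C4-C8 forms. N9 joins the carbon with the difluoromethyl group: N9-C2 forms. And the triple bonds? C4-N7 and C8-C2 each drop to a double bond in the ring as you draw it with alternating bonds. What is new in the product? You have a neutral ring of five atoms, with the formal charges gone, and N9 and C2 are now neighbours bearing their methyl and difluoromethyl groups. Barriers from the complex of the two partners, in electronic energy, in the gas phase, on geometries optimised at B3LYP-D3(BJ)/def2-SVP. Between M06-2X/def2-TZVP and ωB97M-V/def2-TZVP this step's barrier moves by -1.9 kcal/mol: from 13.7 kcal/mol to 11.8 kcal/mol. In its class 121 steps are computed alike, median move -1.3 kcal/mol; eight of ten of those steps lie between -1.9 kcal/mol and -0.9 kcal/mol: this step lies at the lower edge of that span. Take what M06-2X/def2-TZVP gives for the barrier of a next step computed alike, add the class's median, and the result estimates the ωB97M-V/def2-TZVP barrier within an allowance of 0.6 kcal/mol: of the steps counted, eight of ten or more bear that out. With nothing added this step's barriers at M06-2X/def2-TZVP and at ωB97M-V/def2-TZVP lie 1.9 kcal/mol apart; adding the median gives 12.4 kcal/mol and leaves 0.6 kcal/mol: within the allowance. This step is one of the 121 steps counted.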